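At the reactant end of the path, before any bond has started to change, one neutral molecule stands alone. The whole step is drawn as `COC(=O)c1ccc([C:6]2=[C:9](Cl)[C:5](=O)[C:4](=[O:7])[N:1]2C)cc1>>COC(=O)c1ccc(/[C:6]([C:9](Cl)=[C:5]=O)=[N:1]\C)cc1.[C-:4]#[O+:7]`. The step drawn here, read from left to right, is a loss of carbon monoxide from a pyrrole-2,3-dione to an imidoylketene.

What does the ring of the reactant look like? It is five-membered and runs from N1 through C4, C5, C9 and C6 back to N1. The ring's one carbon-carbon double bond lies between C6 and C9. Two carbonyl carbons stand side by side in the ring: C4, which is double-bonded to O7 and joined to N1, and C5, which is double-bonded to an oxygen without a label of its own and joined to C9.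

What sits on these atoms? N1 bears a methyl group. C6 bears a benzene ring, and the para position of that ring holds a methyl ester group. C9 bears a chlorine atom. C4 and C5 carry nothing beyond their oxygens and their ring neighbours.

Which bonds break? There are two, N1-C4 and C4-C5, and both end at C4. No new bond between separate atoms forms as drawn. C4 departs with O7 as carbon monoxide, drawn with a formal negative charge on C4 and a formal positive charge on O7. The ring opens, and one molecule becomes two.

What happens to the bonds that remain? N1-C6 rises to a double bond. C9-C6 drops to a single bond. C5-C9 rises to a double bond. C4-O7 goes from the double bond of the carbonyl group to the triple bond of carbon monoxide.

What does the other product look like? It is an open chain: N1 is double-bonded to C6, C6 is single-bonded to C9, C9 is double-bonded to C5, and C5 is double-bonded to its oxygen. An imine stands at one end of this chain and a ketene at the other. The methyl group stays on N1, the benzene ring with its ester group stays on C6, and the chlorine atom stays on C9, which is now a ketene carbon joined to the imine carbon C6.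

A bond's progress is the share made of its change in Wiberg bond order from end to end of the path; the energies, electronic, in the gas phase, at B3LYP-D3(BJ)/def2-SVP, count from the minimum at the reactant end of the path. 50.4 kcal/mol up to the saddle point, +42.8 kcal/mol from end to end of the path. At the saddle point N1-C4 measures 2.16 Å (bond order 0.27) and C4-C5 measures 2.31 Å (bond order 0.21).

On the mean the two breaking bonds have come 77% of their way at the saddle point; the 182 steps of its class computed alike show a median of 74%, eight of ten between 71% and 77%: this step lies at the upper edge of that span, within a point of its end. Up to a reaction energy of +37.8 kcal/mol, their median, these steps make up the less uphill half, with saddle points at a median of 73%; the other half at 75%: in this class the bonds have come less far at the saddle points of the less uphill steps; this step is of the more uphill half. Its class beside two others computed alike, in the order of their median reaction energies; each gives that median and the median of how far the bonds have come at the saddle points: 69 steps of the kind a 1,3-dipolar cycloaddition of a nitrile ylide to an alkyne: -89.7 kcal/mol, 17%; 45 steps of the kind a gas-phase addition of the O-H bond of a single water or alcohol molecule across a carbonyl oxide: -31.3 kcal/mol, 27%; this step's own class, 182 steps: +37.8 kcal/mol, 74%. On a next step of this step's class allow for 3 points to either side of the class's median: eight of ten or more of its steps lie within that; less far the less uphill that next step is. B3LYP-D3(BJ)/def2-SVP puts this step's reaction energy too high: on the same geometries ωB97M-V/def2-TZVP gives +33.9 kcal/mol. At ωB97M-V/def2-TZVP the median reaction energy for this step's class would be about +29 kcal/mol in place of +37.8 kcal/mol.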